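Seeing `N[C:1]([NH2:3])=[C:9](N)[NH:2]O` set beside its products, the forecaster pictured a closed loop of atoms in which the two hydrogens leave as a pair. The drawn structures say what has to happen. H3 sits on N3 and H2 sits on N2, the nitrogen that also carries the hydroxyl group. N3-H3 breaks, N2-H2 breaks, and H2-H3 forms. In the products N3 and N2 are each drawn with a double bond to carbon, and the link between C1 and C9 is drawn single.

What would such a step cost? The forecaster reasoned that two strong nitrogen-hydrogen bonds would have to be traded for one bond between the hydrogens. It argued that this trade should be costly. The forecaster thought that the amino groups and the hydroxyl group would give one hydrogen a protonic and the other a hydridic character, and that this polarisation should take something off the cost. Where would the saddle point lie? The forecaster assumed that the step would cost energy overall, and it concluded that the transition state should therefore be late. From that it inferred that the two hydrogens should already stand close to each other and that N3-H3 should be clearly stretched.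

What has to be known before anything else is the geometry of the saddle point. The reacting atoms form a ring of six atoms there, and the optimised structure has a single imaginary frequency of 1630i cm-1. How close have the hydrogens come? The calculation finds H2-H3 measuring 1.12 Å at the transition state, to be set against H2-H3 measuring 0.76 Å at the product end of the path. On this separation, the blind forecast of 1.05 Å for H2-H3 at the transition state is 0.07 Å shorter than the calculated value and counts as a hit.

The next question is how much N3-H3 has given way. It starts with N3-H3 measuring 1.02 Å at the reactant end of the path, and the saddle point shows N3-H3 measuring 1.20 Å at the transition state. The forecast of 1.35 Å for N3-H3 is 0.15 Å longer than the calculated value and counts as a hit. The other bond to hydrogen needs the same check: N2-H2 at the transition state, 1.60 Å, is longer than N3-H3, 1.20 Å.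

Lengths alone do not say how much bonding is left, and for that a definition is needed: the bond orders are of Wiberg's kind, in the IAO basis and the charges are IAO charges, at B3LYP-D3(BJ)/def2-SVP. On that footing N2-H2 has made 60% of its change in bond order at the transition state, while N3-H3 has made 36% of its change in bond order. For the new bond, H2-H3 has made 33% of its change in bond order. The skeleton can be asked as well; it shows an N2-C9 bond order of 1.39, a C9-C1 bond order of 1.26 and a C1-N3 bond order of 1.36. One figure covers the three bonds to hydrogen: on average the three forming and breaking bonds stand at 43% of their change in bond order. As to where the saddle point stands between the two ends, the blind forecast that the transition state would be late does not hold: the transition state is central.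

There remains the height, and a height means nothing until its convention is fixed: barriers are counted from the minimum at the reactant end of the path; unless something else is named they are given in electronic energy, in the gas phase, at ωB97M-V/def2-TZVP//B3LYP-D3(BJ)/def2-SVP. Between the two ends, the computed path has a reaction energy in electronic energy between the minima at the two ends of the path at ωB97M-V/def2-TZVP//B3LYP-D3(BJ)/def2-SVP in the gas phase that comes to 9.5 kcal/mol. The climb to the saddle point comes out as a barrier of 62.1 kcal/mol in electronic energy above the minimum at the reactant end of the path at ωB97M-V/def2-TZVP//B3LYP-D3(BJ)/def2-SVP in the gas phase. Set against that number, the blind forecast of 56.0 kcal/mol for the barrier in electronic energy above the minimum at the reactant end of the path at ωB97M-V/def2-TZVP//B3LYP-D3(BJ)/def2-SVP in the gas phase lies 6.1 kcal/mol under the calculated value.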